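The bonds to be made and broken are named by the atom labels of the reaction `O=[C:1]1C[C:9]2(C[O:8]2)[CH2:6]1>>O=[C:1]1C[C:9](=[CH2:6])C[O:8]1`. What changes in this step is this: a carbon-oxygen bond forms, a carbon-carbon bond breaks, a carbon-oxygen bond breaks and a carbon-carbon single bond becomes a double bond; the class of this step holds steps that start from one molecule, taken from two public data sets and computed anew, that share one pattern of such changes with it. Membership goes by the changing bonds and by which of them share an atom, not by what else the molecule bears; the largest member has 10 non-hydrogen atoms. C1-O8 forms, C1-C6 breaks, C9-O8 breaks, and C6-C9 rises to a double bond. The reactant is a neutral cyclobutanone with a spiro-fused epoxide. Its four-membered ring runs through the carbonyl carbon C1, an unlabelled methylene carbon, the quaternary carbon C9 and the methylene carbon C6. Its three-membered ring consists of C9, another unlabelled methylene carbon and O8. The molecule bears no substituent beyond these two rings and the carbonyl oxygen on C1. At the saddle point, the reacting atoms C1, C6, C9 and O8 form a ring of four atoms. The product is a five-membered lactone: O8 now links C1 to the methylene carbon that it held in the epoxide, and C1 bears the carbonyl oxygen and O8. C6 stands outside the new ring as a terminal methylene group on C9. Barriers from the minimum at the reactant end of the path, in electronic energy, in the gas phase, on geometries optimised at B3LYP-D3(BJ)/def2-SVP. 62.9 kcal/mol at B3LYP-D3(BJ)/def2-SVP, 66.8 kcal/mol at ωB97M-V/def2-TZVP: this step's barrier moves by +3.9 kcal/mol between the two. The 343 steps of its class computed alike show +3.6 kcal/mol in the median for that change, eight of ten between +0.9 kcal/mol and +6.6 kcal/mol: this step lies inside that span. For a next step computed alike expect the barrier at ωB97M-V/def2-TZVP within 3.0 kcal/mol of its barrier at B3LYP-D3(BJ)/def2-SVP plus the class's median: eight of ten or more of the counted steps lay inside. Taken as it is, this step's barrier at B3LYP-D3(BJ)/def2-SVP misses the one at ωB97M-V/def2-TZVP by 3.9 kcal/mol; adding the median gives 66.5 kcal/mol and leaves 0.3 kcal/mol: within the allowance. This step is one of the 343 steps counted.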